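`[Pd+:6](<-[OH:4][B-:3]([c:7]1cccs1)([OH:1])O)([c:5]1c2c(c(ccc2)NS(c2ccc(cc2)S(=O)(=O)[NH:2]C)(=O)=O)[nH]c1)<-[P:8](C)(c1ccccc1)C`

The indolyl group sits on Pd6 through C5, and the thienyl group sits on B3 through C7. The step reads: `[Pd+:6](<-[OH:4][B-:3]([c:7]1cccs1)([OH:1])O)([c:5]1c2c(c(ccc2)NS(c2ccc(cc2)S(=O)(=O)[NH:2]C)(=O)=O)[nH]c1)<-[P:8](C)(c1ccccc1)C>>[Pd:6](<-[OH:4][B:3]([OH:1])O)([c:5]1c2cccc(NS(=O)(=O)c3ccc(cc3)S(=O)([NH:2]C)=O)c2[nH]c1)([c:7]1sccc1)<-[P:8](c1ccccc1)(C)C`

In kind, the step is a transmetalation from a bound boronate. C7 leaves B3 for Pd6. The source of energies and coordinates is a neural network potential, OrbMol v2. Pd6 carries a positive charge and also holds O4, a hydroxyl oxygen on B3. B3 carries a negative charge and two further hydroxyl groups, and H1 sits on one of these. The phosphine is dimethylphenylphosphine, bound through P8. The drawing leaves it out, but C7 bridges B3 and Pd6 from the start. The benzo ring of the indole bears a sulfonamide, which leads through a benzene ring to a second sulfonamide, and N2 is the methyl-bearing nitrogen of that far group.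

The forecaster read the positively charged palladium and the tetrahedral, negatively charged borate as a strongly activated pair, with the electron-rich ipso carbon C7 already leaning toward the metal opposite P8. The ring of Pd6, O4, B3 and C7 looked preorganised to the forecaster, leaving C7 only a slide from boron to palladium while B3 relaxed toward a neutral trigonal boric acid unit still attached through O4. The forecaster judged the barrier low, reasoning that the thiophene pi electrons could stabilise the transfer and that the oxygen on boron pushed electron density into the carbon-boron bond. It was not taken to vanish, as the start already was a stabilised contact complex and the site opposite phosphine seemed a poor place to build a strong bond quickly. The forecaster also called the step clearly downhill, as the charge separation of the zwitterion-like start was quenched and a true palladium-carbon sigma bond replaced a weak borate carbon bond. O4 was pictured staying bound but weakening, opposite the strongly donating indolyl. The saddle was placed fairly early to central, with Pd6 to C7 already near its final value and C7 to B3 only moderately stretched.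

The potential stands in for ωB97M-V in def2-TZVPD. Around Pd6, C7 faces P8 and O4 faces C5 at the top of the barrier. Numbers mean gas-phase electronic energy, counted from the starting form. The thienyl transfer climbs over a barrier of 10.5 kcal/mol. The path was followed from one starting conformer. The guess for the barrier, 9.0 kcal/mol, came out 1.5 kcal/mol too low. The end lies 7.4 kcal/mol below the start, which leaves a return barrier of 17.9 kcal/mol. On the end minus the start the forecaster offered -18.0 kcal/mol, which is 10.6 kcal/mol too low.

The geometry tells the rest. Pd6-C7 passes from 2.40 Å in the starting form to 2.15 Å at the top of the barrier and to 2.03 Å in the final form. For the forming bond at the saddle point the guess was 2.20 Å, 0.05 Å too long. C7-B3 is 1.65 Å in the starting form and 1.98 Å at the top of the barrier. The guess of 1.85 Å for the breaking bond at the saddle point turned out 0.13 Å too short. The boron centre comes next. At the top of the barrier the total of the angles between the oxygens at B3 comes to 343°; it is 331° in the starting form and 360° in the final form. The other contacts on the metal follow. Pd6-C5 goes from 1.98 Å in the starting form to 1.99 Å at the top of the barrier and to 1.99 Å in the final form. Pd6-P8 is 2.23 Å in the starting form, 2.29 Å at the top of the barrier and 2.38 Å in the final form. Pd6-O4 is 2.13 Å in the starting form and 2.15 Å at the top of the barrier. A last contact reaches out to the side chain. The contact H1···N2 goes from 4.4 Å in the starting form to 3.5 Å at the top of the barrier and to 2.1 Å in the final form. This is one step of the cycle, from a complex taken as already formed.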